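When a five-membered ring takes up a nitrogen-oxygen unit across the two carbons beside its ring oxygen, do both new bonds close in step?

The drawn reaction is `CO[c:8]1o[cH:6][cH:2][cH:5]1.c1ccc([N:4]=[O:3])cc1>>CO[C@:8]12O[C@H:6]([CH:2]=[CH:5]1)[N:4](c1ccccc1)[O:3]2`.

The step drawn here, read from left to right, is a hetero-Diels-Alder reaction of a diene with a heterodienophile.

Partner A is `CO[c:8]1[cH:5][cH:2][cH:6]o1`, which bears C2, C5, C6 and C8, and partner B is `[O:3]=[N:4]c1ccccc1`, which bears O3 and N4.

Start with what the structures show. The ring oxygen of partner A links C6 and C8. The methoxy group stands on C8, while C6 carries a hydrogen. In partner B, the phenyl group stands on N4, and N4 is double-bonded to O3.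

Which bonds have to change? C6-N4 and C8-O3 form. In the same step, C2-C5 rises to a double bond, C6-C2 and C5-C8 drop to single bonds, and N4-O3 drops to a single bond. Does the carbon with the methoxy group keep pace with the carbon that carries the hydrogen? And which partner supplies the electrons? The drawing settles neither question.

At the transition state the reacting atoms form a ring of six atoms, and the arrangement is endo, with phenyl as the reference group. How long are the new bonds there? The optimised structure has lengths of 1.78 Å for C6-N4 and 2.22 Å for C8-O3 at the transition state. Distances leave open how much bonding there is, and a scale is needed for that. Here bond orders are Wiberg bond orders in the IAO basis and charges are IAO charges, at B3LYP-D3(BJ)/def2-SVP.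

On that scale, the saddle point has C6-N4 with a bond order of 0.60 at the transition state and C8-O3 with a bond order of 0.21. How far has each come? C6-N4 has covered 64% of the way to its product bond order, and C8-O3 has covered 22% of the way to its product bond order. The opening question now has its answer: along the path C8-O3 lags behind C6-N4.

Does the path stop at an intermediate on the way? The path runs in one stage. Where does the saddle point lie between the two ends? The two forming bonds have made 43% of their change in bond order on average at the transition state, and this is a central transition state.

What has happened meanwhile to the bonds that were already there? Within the ring carbons, the calculation has C2-C5 with a bond order of 1.51 at the transition state, C6-C2 with a bond order of 1.17 and C5-C8 with a bond order of 1.26. The unit that is being added shows N4-O3 with a bond order of 1.33.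

Now the electrons. Which pairing of frontier orbitals is the closer one? The gap from the HOMO of partner B to the LUMO of partner A at B3LYP-D3(BJ)/def2-SVP, 6.7 eV, is larger than the gap from the HOMO of partner A to the LUMO of partner B at B3LYP-D3(BJ)/def2-SVP, 2.7 eV. How much charge actually moves? Partner A has given up 0.41 e of charge at the transition state. Where does it arrive? The oxygen O3 carries a charge of -0.29 e on O3 at the reactant end of the path and a charge of -0.45 e on O3 at the transition state.

That leaves the cost of reaching this structure, and for that the energies need a convention: unless something else is named, an energy here is a free energy (harmonic, 1 M) at ωB97M-V/def2-TZVP on geometries from B3LYP-D3(BJ)/def2-SVP in the gas phase and a barrier is counted from the separated molecules. How high is the climb? The calculation gives a barrier of 22.0 kcal/mol in free energy (harmonic, 1 M) above the separated molecules at ωB97M-V/def2-TZVP//B3LYP-D3(BJ)/def2-SVP in the gas phase. And where does the step end? Its far side stands at a 1.8 kcal/mol reaction energy in free energy (harmonic, 1 M) between the separate, relaxed molecules of the two sides at ωB97M-V/def2-TZVP//B3LYP-D3(BJ)/def2-SVP in the gas phase.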